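Which bonds change when nitrous oxide meets this alkene, and what number goes with the step?

Begin with the groups at the reacting atoms, as the drawing has them: `[N-:9]=[N+:8]=[O:7].C[C:1](Oc1ccccc1)=[CH2:3]>>C[C@:1]1(Oc2ccccc2)[N:9]=[N:8][O:7][CH2:3]1`. On the alkene, C1 bears a methyl group and a phenoxy group, joined through its oxygen, and C3 is a methylene end with two hydrogens. The step drawn here, read from left to right, is a 1,3-dipolar cycloaddition of nitrous oxide to an alkene.

Nitrous oxide is a chain of three atoms, N9, N8 and O7, with N8 in the middle; as drawn, N8 has a formal positive charge and N9 a formal negative one. The alkene, `[CH2:3]=[C:1](C)Oc1ccccc1`, has its double bond between C1 and C3. The product, `C[C@:1]1(Oc2ccccc2)[N:9]=[N:8][O:7][CH2:3]1`, is a single neutral molecule with a ring of five atoms. Two bonds are new on the product side: O7-C3 forms at one end of the chain, and N9-C1 forms at the other. None of the drawn bonds is lost outright: C3-C1 drops to a single bond, and O7-N8 drops to a single bond. The formal charges on N9 and N8 are gone in the product. C1 now has four different neighbours, namely the methyl carbon, the phenoxy oxygen, N9 and C3, and the drawing gives it one fixed configuration.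

Electronic energies in the gas phase are used throughout; the two levels differ in how the energy is computed, not in the structures: the geometries are those of B3LYP-D3(BJ)/def2-SVP; each reaction energy is taken between the separate, relaxed molecules of the two sides. At B3LYP-D3(BJ)/def2-SVP this step's reaction energy is -5.3 kcal/mol; at ωB97M-V/def2-TZVP it is -9.3 kcal/mol: the reaction energy shifts by -4.0 kcal/mol. Over 152 counted steps of this class, the shift has its median at -5.0 kcal/mol; -6.2 kcal/mol to -3.9 kcal/mol holds eight of ten; among those counted, this step lies inside that span. For a further step in this class, the reaction energy at ωB97M-V/def2-TZVP is estimated as the one at B3LYP-D3(BJ)/def2-SVP less 5.0 kcal/mol, allowing 1.2 kcal/mol (how far that span reaches from its median); the margin is on the shift between the two levels alone, not on how accurate either level is. This step by the rule: -5.3 kcal/mol less 5.0 kcal/mol comes to -10.3 kcal/mol, against -9.3 kcal/mol at ωB97M-V/def2-TZVP, 1.0 kcal/mol away, inside the margin.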